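`CC[C:9]([CH2:8]C)=[O+:5][O-:4]`

Notes to self: two ethyl groups sit on C9, the carbon of the carbonyl oxide, and O5 is bonded to C9, with O4 as the end oxygen. C8 is the methylene carbon of one ethyl group and bears a methyl group and H8. As drawn: `CC[C:9]([CH2:8]C)=[O+:5][O-:4]>>CC/[C:9](=[CH:8]\C)[O:5][OH:4]`. As drawn, from left to right, this step is a 1,4-shift of a hydrogen from the syn alkyl group of a carbonyl oxide to its end oxygen. In the reactant, O5 carries the formal positive charge and O4 the formal negative charge. The H8-C8 bond breaks and the H8-O4 bond forms. C8-C9 rises to a double bond, and C9-O5 drops to a single bond. The product is a hydroperoxide on an alkene carbon, `C/[CH:8]=[C:9](\CC)[O:5][OH:4]`: O4 now bears the former H8, and both oxygens are formally neutral. Electronic energies in the gas phase, barriers from the reactant at its lowest located minimum; both levels on geometries from B3LYP-D3(BJ)/def2-SVP. This step's barrier is 16.0 kcal/mol at B3LYP/def2-SVP and 15.8 kcal/mol at B3LYP-D3(BJ)/def2-SVP: it moves by -0.2 kcal/mol. Computed alike, 63 steps of its class show a median move of +0.2 kcal/mol; the middle eight tenths reach from -0.4 kcal/mol to +1.9 kcal/mol: this step lies inside that span. The class's median move is small, +0.2 kcal/mol, so it is the allowance that counts; for a next step of this class computed alike, add the class's median to its barrier at B3LYP/def2-SVP and allow 1.7 kcal/mol either way for the barrier at B3LYP-D3(BJ)/def2-SVP: eight of ten or more of the counted steps lay inside. This step itself: 16.0 kcal/mol at B3LYP/def2-SVP against 15.8 kcal/mol at B3LYP-D3(BJ)/def2-SVP, 0.2 kcal/mol apart; with the median added 16.2 kcal/mol, 0.4 kcal/mol apart: within the allowance; on this step the median added makes the miss larger, not smaller. This step is one of the 63 steps counted.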